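Let us draw the methoxy member on the board and look at what surrounds the reacting atoms: `COC(=O)C[N+:5](=[CH2:3])[O-:7].CO[C:6](C)=[CH2:1]>>COC(=O)C[N:5]1[CH2:3][C@:6](C)(OC)[CH2:1][O:7]1`. On the left stands the nitrone `[CH2:3]=[N+:5]([O-:7])CC(=O)OC`. Its carbon end, C3, is a plain methylene with nothing on it but two hydrogens. Next to C3 sits N5, which bears the formal positive charge, and N5 carries the side arm, one methylene leading to a methyl ester. O7 is the other end of the dipole, bonded to N5 and bearing the formal negative charge. The partner `[CH2:1]=[C:6](C)OC` is an alkene with two different ends. C1 is a methylene with two hydrogens. C6 carries no hydrogen at all; it bears a methyl group and a methoxy group.

Now the changes, read off the drawing. Two bonds form, C3-C6 and O7-C1, and the reacting atoms make a ring of five at the transition state. C3-N5 drops to a single bond, and C6-C1 drops to a single bond too. The product `COC(=O)C[N:5]1[CH2:3][C@:6](C)(OC)[CH2:1][O:7]1` holds the ring N5, C3, C6, C1, O7, with N5 bonded to O7 and carrying the side arm.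

The nitrone is the same molecule in all four members, and the same two bonds form in each. Only the group on C6 varies, beside a methyl that every member keeps. That group sits directly on a reacting atom, the atom that takes up the new bond to C3. How do we sort the members as drawn? In the methoxy member the atom bonded to C6 is oxygen. In the other three it is carbon: that carbon bears three fluorines in the trifluoromethyl member, `C=C(C)C(F)(F)F`; a hydroxyl and two hydrogens in the hydroxymethyl member, `C=C(C)CO`; and a methyl and two hydrogens in the ethyl member, `C=C(C)CC`. Of the four groups, only the hydroxymethyl group has a hydrogen on oxygen.

What would one expect from the structures alone? The forecaster reasoned that the trifluoromethyl group would make C1 the end that the nitrone oxygen wants to attack, and it judged that this member should react more easily than the ethyl member. The forecaster argued that the methoxy group would make C1 the end that wants the nitrone carbon, and it expected that pairing C1 with O7 would fight this preference. The forecaster thought that the lone pairs on the methoxy oxygen would also repel the approaching C3. The ethyl member was thought to be a neutral alkyl reference. The forecaster judged that the hydroxymethyl member would be electronically close to it. The forecaster reasoned that its hydroxyl could reach the nitrone oxygen and pull the two partners together, and it expected that this would make the climb the easiest of all. The forecaster expected that the barrier would be lowest for the hydroxymethyl member, next for the trifluoromethyl member, third for the ethyl member and highest for the methoxy member.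

One convention goes on the board before any energy does. Here the level is ωB97M-V/def2-TZVP//B3LYP-D3(BJ)/def2-SVP in the gas phase, energies are told in electronic energy and a barrier is measured from the separated molecules, save where something else is named. The members are compared by their endo transition states, and the exo ones are left out. Endo and exo go by the alkene's methyl group here, and not by the group that is varied.

Now the heights of the four climbs. The blind forecast that the barriers would rise in the order the hydroxymethyl member, the trifluoromethyl member, the ethyl member and the methoxy member does not hold: in rising order of the barrier in electronic energy above the separated molecules at ωB97M-V/def2-TZVP//B3LYP-D3(BJ)/def2-SVP in the gas phase: the trifluoromethyl member, 11.6 kcal/mol; the hydroxymethyl member, 15.3 kcal/mol; the ethyl member, 17.1 kcal/mol; the methoxy member, 21.3 kcal/mol. The spread across the four comes out as a range of 9.7 kcal/mol between the lowest and the highest value of the barrier in electronic energy above the separated molecules at ωB97M-V/def2-TZVP//B3LYP-D3(BJ)/def2-SVP in the gas phase in the series. Beside it the calculation places a range of 9.8 kcal/mol between the lowest and the highest value of the barrier in electronic energy above the separated molecules at B3LYP-D3(BJ)/def2-SVP in the gas phase in the series.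

What else changes from member to member along with that climb? We take one quantity at a time and begin with the energy of the whole reaction, from the separate molecules to the ring. The calculation lays the members out, in rising order of the reaction energy in electronic energy between the separate, relaxed molecules of the two sides at ωB97M-V/def2-TZVP//B3LYP-D3(BJ)/def2-SVP in the gas phase: the hydroxymethyl member, -38.6 kcal/mol; the trifluoromethyl member, -36.8 kcal/mol; the ethyl member, -34.8 kcal/mol; the methoxy member, -29.9 kcal/mol. Does the reaction energy go along with the barrier here?

Among the four members, in five of the six pairs that differ in both, the lower barrier in electronic energy above the separated molecules at ωB97M-V/def2-TZVP//B3LYP-D3(BJ)/def2-SVP in the gas phase goes with the lower reaction energy between the separate, relaxed molecules of the two sides, in the other one with the higher.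

We move from the two ends of the path to the transition state itself. The charges are IAO charges and the bond orders are of Wiberg's kind, in the IAO basis, at B3LYP-D3(BJ)/def2-SVP. We start with C6, the atom that bears the varied group. The calculation ranks the members there, in rising order of the charge on C6 at the transition state: the trifluoromethyl member, -0.10 e; the hydroxymethyl member, -0.04 e; the ethyl member, -0.01 e; the methoxy member, 0.17 e. Does the charge on C6 at the transition state go along with the barrier?

Among the four members, the charge on C6 at the transition state becomes more positive as the barrier in electronic energy above the separated molecules at ωB97M-V/def2-TZVP//B3LYP-D3(BJ)/def2-SVP in the gas phase rises.

C1 is the next atom on the board. Here we write -0.21 e on C1 at the transition state of the trifluoromethyl member and -0.22 e on C1 at the transition state of the ethyl member. Beside them go -0.24 e on C1 at the transition state of the hydroxymethyl member and -0.27 e on C1 at the transition state of the methoxy member. Does the charge on C1 at the transition state go along with the barrier?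

Among the four members, in every pair that differs in both, the lower barrier in electronic energy above the separated molecules at ωB97M-V/def2-TZVP//B3LYP-D3(BJ)/def2-SVP in the gas phase goes with the less negative charge on C1 at the transition state; in two further pairs the barrier differs though that charge does not.

We turn to the nitrone half, C3 and O7. For the methoxy atoms we note -0.20 e on C3 at the transition state of the methoxy member and -0.43 e on O7. The same pair of atoms carries -0.18 e on C3 at the transition state of the trifluoromethyl member and -0.42 e on O7. Then we add -0.19 e on C3 at the transition state of the hydroxymethyl member and -0.44 e on O7. The fourth entry holds -0.19 e on C3 at the transition state of the ethyl member and -0.44 e on O7.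

How far have the two new bonds come at each transition state? Take the methoxy member by itself: the transition state of the methoxy member is central. There C3-C6 has covered 43% of the way to its product bond order at the transition state of the methoxy member, and O7-C1 has covered 40% of the way to its product bond order. Now the fluorinated group: the transition state of the trifluoromethyl member is early. For this member C3-C6 has covered 37% of the way to its product bond order at the transition state of the trifluoromethyl member, and O7-C1 has covered 39% of the way to its product bond order. O7-C1 and C3-C6 are about equally far along at the transition state of the trifluoromethyl member. On to the hydroxyl-bearing group: the transition state of the hydroxymethyl member is early. In this member C3-C6 has covered 42% of the way to its product bond order at the transition state of the hydroxymethyl member, and O7-C1 has covered 37% of the way to its product bond order. That leaves the plain alkyl group: the transition state of the ethyl member is early. Here C3-C6 has covered 42% of the way to its product bond order at the transition state of the ethyl member, and O7-C1 has covered 37% of the way to its product bond order.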